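At the reactant end of the path every bond still stands as drawn on the left of the step `C1COC([C:1]([CH:9]=[CH2:6])=[N+:5]=[N-:8])O1>>C1COC([C:1]2=[CH:9][CH2:6][N:8]=[N:5]2)O1`. As drawn, from left to right, this step is a 1,5-electrocyclisation of a vinyldiazo compound to a 3H-pyrazole.

Read the left side along its chain. C6 is the methylene end of a vinyl group, joined by a double bond to C9, and C9 is joined by a single bond to C1. C1 is doubly bonded to N5, and N5 is doubly bonded to N8, the end of the diazo group. N5 carries a formal positive charge and N8 a formal negative one. The chain runs over five atoms: C6, C9, C1, N5 and N8. The remaining substituent is a five-membered ring holding two oxygen atoms. Its carbon between the two oxygens is bonded to C1 on both sides of the step.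

The right side holds a new five-membered ring, and its members are C1, C9, C6, N8 and N5. The right side carries no formal charges. One bond forms, C6-N8, and it closes that ring. C9-C1 rises to a double bond, and C6-C9 and C1-N5 each drop to a single bond. The drawing leaves open how the energy and the distance between the two chain ends run along the path.

The bond to watch from here on is C6-N8. What follows is electronic energy at B3LYP-D3(BJ)/def2-SVP in the gas phase wherever nothing else is named, with each barrier counted from the minimum at the reactant end of the path. By bond order is meant the Wiberg bond order in the IAO basis, by charge the IAO charge. What distance separates C6 from N8 partway up the climb, and what energy goes with that distance? At 25% of the stretch of the path in which the bonds change the electronic energy at B3LYP-D3(BJ)/def2-SVP in the gas phase is 22.8 kcal/mol above the minimum at the reactant end of the path, with C6-N8 at 2.38 Å (bond order 0.27).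

Where does the transition state lie? The transition state lies at 42% of the stretch of the path in which the bonds change. Judged by how far the bond changes have come, the transition state is early. Along the path the bonds change in one stage.

What are the energy and the length of C6-N8 at that saddle point? At 42% of the stretch of the path in which the bonds change the electronic energy at B3LYP-D3(BJ)/def2-SVP in the gas phase is 25.7 kcal/mol above the minimum at the reactant end of the path, with C6-N8 at 2.21 Å (bond order 0.45).

How high is the barrier? The calculation gives a barrier in electronic energy above the minimum at the reactant end of the path at B3LYP-D3(BJ)/def2-SVP in the gas phase that comes to 25.7 kcal/mol. Beside it stands a barrier in electronic energy above the minimum at the reactant end of the path at ωB97M-V/def2-TZVP//B3LYP-D3(BJ)/def2-SVP in the gas phase that comes to 25.5 kcal/mol.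

At what place on the path does the new bond pass the middle of its change? C6-N8 is half changed at 49% of the stretch of the path in which the bonds change.

How close have C6 and N8 come at the last point of the stretch, and what energy goes with that point? At 96% of the stretch of the path in which the bonds change the electronic energy at B3LYP-D3(BJ)/def2-SVP in the gas phase is 0.4 kcal/mol below the minimum at the reactant end of the path, with C6-N8 at 1.62 Å (bond order 0.95). The point at 96% of that stretch is not the path's end: its energy stands 6.3 kcal/mol above the minimum at the product end of the path. Between the two ends the calculation puts a -6.7 kcal/mol reaction energy in electronic energy between the minima at the two ends of the path at B3LYP-D3(BJ)/def2-SVP in the gas phase. On the same geometries the more reliable ωB97M-V/def2-TZVP gives this step a reaction energy of -14.0 kcal/mol.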